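What happens to the bonds in `C[C@@:4]12[C:5](=O)C[C@@H:6]1[NH:7]2>>[H]/[N:7]=[C:4](/C)[C@H:6]1C[C:5]1=O`, and how high is the barrier of this step?

C6-C5 has to be made, C4-C5 and N7-C6 have to be broken, and C4-N7 rises to a double bond. The class of this step gathers steps that start from one molecule, drawn from two public data sets and recomputed alike, in each of which, as here, a carbon-carbon bond forms, a carbon-carbon bond breaks, a carbon-nitrogen bond breaks and a carbon-nitrogen single bond becomes a double bond. For the class it counts which bonds change and which of them share an atom, nothing else in the molecule; no member has more than 10 non-hydrogen atoms.

The reactant is a cyclobutanone fused to an aziridine, and the two rings share C4 and C6. In the four-membered ring the carbonyl carbon C5 is bonded to C4 and to a methylene group, and that methylene group is bonded to C6. N7 bears one hydrogen and bridges C4 and C6 in the three-membered ring. C4 is a quaternary carbon with a methyl group, and C6 bears one hydrogen. At the transition state the reacting atoms C4, C5, C6 and N7 form a ring of four atoms. The product has a new three-membered ring, a cyclopropanone of C5, C6 and the methylene group, closed by C6-C5. C4 now stands outside that ring as an imine carbon, bearing the methyl group and bonded to C6, with N7 as its imine nitrogen.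

Electronic energies in the gas phase, barriers from the minimum at the reactant end of the path; both levels on geometries from B3LYP-D3(BJ)/def2-SVP. At M06-2X/def2-TZVP this step's barrier is 84.8 kcal/mol, at ωB97M-V/def2-TZVP 85.9 kcal/mol: a move by +1.1 kcal/mol. That move has a median of -0.3 kcal/mol in its class (162 steps computed alike) and runs from -1.4 kcal/mol to +1.0 kcal/mol in eight of ten: this step lies over the upper end of that span. A small median move, -0.3 kcal/mol: the allowance is what to mind; take the barrier at M06-2X/def2-TZVP of a next step computed alike and add the median of its class; the barrier at ωB97M-V/def2-TZVP should lie within 1.3 kcal/mol of that: the sum lay that near in eight of ten or more of the steps counted. Left as it stands, this step's 84.8 kcal/mol at M06-2X/def2-TZVP lies 1.1 kcal/mol from its barrier at ωB97M-V/def2-TZVP; once the median is added the distance is 1.4 kcal/mol (the sum: 84.5 kcal/mol): outside the allowance; here the barrier at M06-2X/def2-TZVP taken as it is lies nearer than the sum. This step is itself among the 162 steps counted.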